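The forecaster had the structures in front of it, along with the bonds that change, the level and the medium of the calculation. It saw no number from that calculation, so every energy and every length at the transition state lay outside its view. The reaction as drawn is `[NH+:4]1([C@@](OC)([O-:6])Cn2cc(cc2)C(=O)c2cn(c3ccccc32)C)CCCC1.[c:5]1(=[O:8])[nH:10]cccc1>>C1C[N:4](CC1)[C@](Cn1cc(C(=O)c2cn(C)c3c2cccc3)cc1)([OH:6])OC.[n:10]1[c:5]([OH:8])cccc1`. On the left, N4 bears H4 and a formal positive charge, and O6 bears a formal negative charge on the same carbon. The second reactant carries H10 on N10 and has O8 on C5. On the right, O6 bears the former H10, N4 carries no charge, and O8 bears the former H4. Two bonds form, O6-H10 and H4-O8. Two bonds break, N4-H4 and N10-H10. What happens here is a proton relay through 2-pyridone that turns a zwitterionic tetrahedral adduct into the neutral form.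

The forecaster reasoned that charges on adjacent positions around one carbon would be very poorly stabilised in the gas phase. It expected the removal of that charge separation to release a great deal of energy, and it judged that the barrier should be small. The forecaster pictured a tight reactant in which O6 would pull hard on H10 and H4 would bond to O8. The main cost should then be a small reorganisation of the weak contacts between the partners. The forecaster argued that neutralisation would more than repay the lost stabilisation of the pyridone. For the lengths, the forecaster expected the two transfers to be concerted but asynchronous. It reasoned that the alkoxide oxygen was the strongest base present and that N10-H10 was fairly acidic. H10 should therefore move first, and H4 should follow as O8 gained charge. The forecaster judged that a very exergonic step would have an early transition state, with H10 slightly nearer N10 than O6.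

Gas-phase free energy (298 K and 1 atm, low modes treated after Grimme) is meant, measured from the starting minimum; at the start of the path the molecules form a single complex. A neural network potential named OrbMol v2 produced both energies and geometries. For the step as a whole, the calculation yields a -2.4 kcal/mol reaction energy from the first minimum to the last, where the products remain together as one complex. At this level, and measured from complex to complex, the step is less exergonic than the forecaster expected. The step has a barrier that comes to 1.2 kcal/mol. The blind guess of 3.0 kcal/mol for the barrier proved 1.8 kcal/mol too high. The barrier starts from a single arrangement and conformer of the partners, and a lower one may exist.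

The geometry comes next, and H4 is the first atom to examine. The computation shows N4-H4 measuring 1.04 Å at the path's reactant end. On the other side of H4 stands H4-O8 at 1.00 Å at the product end. Between those two pictures lie N4-H4 at 1.12 Å in the transition structure and H4-O8 at 1.43 Å at the saddle point. The bond orders are of Wiberg's kind, computed with GFN2-xTB. For H4, the calculation reports N4-H4 with a bond order of 0.65 at the saddle and H4-O8 with a bond order of 0.23. On the pyridone ring, the same picture includes O8-C5 with a bond order of 1.36.

The last atom to examine is H10. Its two bonds appear with N10-H10 with a bond order of 0.35 and O6-H10 with a bond order of 0.51. Their lengths complete the picture. On the nitrogen side, the computed structure has N10-H10 measuring 1.05 Å at the path's start. Next comes N10-H10 at 1.35 Å in the transition state, and the forecast of 1.22 Å for N10-H10 came out 0.13 Å too short. On the oxygen side stands O6-H10 at 0.99 Å at the path's product end. The transition state has an O6-H10 separation of 1.15 Å at the saddle; the forecast of 1.30 Å for O6-H10 turned out 0.15 Å too long. The potential stands in for ωB97M-V/def2-TZVPD. A shift fitted to DFT on similar steps lowered the energy of the saddle point by three tenths of a kcal/mol.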